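`N#Cc1cccc([N:7]=[N+:8]=[N-:9])c1.C/[CH:5]=[CH:4]\[N+](=O)[O-]`

The bonds we have to make are N7-C5 and N9-C4, and the reaction on our board is `N#Cc1cccc([N:7]=[N+:8]=[N-:9])c1.C/[CH:5]=[CH:4]\[N+](=O)[O-]>>C[C@H:5]1[N:7](c2cccc(C#N)c2)[N:8]=[N:9][C@H:4]1[N+](=O)[O-]`. Let us read the left side slowly. The azide `N#Cc1cccc([N:7]=[N+:8]=[N-:9])c1` is a chain of three nitrogens with N8 in the middle, and its end atom N7 carries the benzene ring with the cyano group. The alkene `C/[CH:5]=[CH:4]\[N+](=O)[O-]` has the double bond C5-C4, with a methyl group on C5 and a nitro group on C4. Each of these two carbons keeps its one hydrogen.

The new bonds join the two ends of the azide chain to the two ends of the alkene: N7 goes to the methyl-bearing carbon C5, and N9 goes to the nitro-bearing carbon C4. Nothing is drawn as coming apart outright. C5-C4 drops to a single bond, and N7-N8 drops to a single bond as well, while N8-N9 is drawn double on both sides of the arrow. The product `C[C@@H]1[C@H]([N+](=O)[O-])N=NN1c1cccc(C#N)c1` has a five-membered ring.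

The step drawn here, read from left to right, is a 1,3-dipolar cycloaddition of an azide to an alkene.

Before we walk along the path, we fix two conventions. The setting, unless another is named: electronic energy, B3LYP-D3(BJ)/def2-SVP, the gas phase, with a barrier measured from the complex of the two partners. By bond order is meant the Wiberg bond order in the IAO basis.

Where does the transition state lie? The transition state comes at 46% of the stretch of the path in which the bonds change.

At that saddle point we read the distances N7-C5 and N9-C4, and with them their bond orders. 46% of the way along the stretch of the path in which the bonds change, the electronic energy at B3LYP-D3(BJ)/def2-SVP in the gas phase lies 20.1 kcal/mol above the complex of the two partners; N7-C5 measures 2.11 Å (bond order 0.35), N9-C4 measures 2.12 Å (0.36).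

How high is the barrier? The calculation gives a barrier of 20.1 kcal/mol at B3LYP-D3(BJ)/def2-SVP in the gas phase, in electronic energy, above the complex of the two partners. Beside it stands a barrier of 23.4 kcal/mol at ωB97M-V/def2-TZVP//B3LYP-D3(BJ)/def2-SVP in the gas phase, in electronic energy, above the complex of the two partners.

How far have N7-C5 and N9-C4 come in bond order at this point? At the transition state the two forming bonds stand, on average, at 37% of their change in bond order; under 40% counts as early and over 60% as late, so it is early; the per cent of the stretch measures something else, the place on the way. And how do the two stand against each other there? N7-C5 and N9-C4 are about equally far along at the transition state.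

Beyond the saddle point we stay with the same atoms, N7 with C5 and N9 with C4. 74% of the way along the stretch of the path in which the bonds change, the electronic energy at B3LYP-D3(BJ)/def2-SVP in the gas phase lies 10.2 kcal/mol above the complex of the two partners; N7-C5 measures 1.83 Å (bond order 0.68), N9-C4 measures 1.80 Å (0.73). From the point at 74% of that stretch the energy has 27.6 kcal/mol yet to fall to the minimum at the product end of the path. For the step as drawn, the calculation has a reaction energy of -17.4 kcal/mol at B3LYP-D3(BJ)/def2-SVP in the gas phase, in electronic energy, between the minima at the two ends of the path.

Do N7-C5 and N9-C4 change one after the other, or together? Along the path N7-C5 and N9-C4 change together. N7-C5 has made half of its change by 56% of the stretch of the path in which the bonds change, and N9-C4 has made half of its change by 56% of that stretch. The path has a single stage.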